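`[NH2+]=[C-:9][NH2:3].[O:10]=[CH:5][CH2:2][CH3:4]`

The forecaster thought at once of a divalent carbon looking for a partner. It reasoned that C9 would be a strong nucleophile. To the forecaster the amino groups beside C9 should add to that reactivity.

What do the drawn structures themselves say? The reactants are `[NH2+]=[C-:9][NH2:3]` and `[O:10]=[CH:5][CH2:2][CH3:4]`, and the product is the single molecule `[H]/[N:3]=[C:9](\N)[CH2:2][CH:5]([OH:10])[CH3:4]`. Three bonds are new in the product: C2-C9 forms, C5-C4 forms, and O10-H3 forms. Two bonds of the reactants are gone: C2-C4 breaks, and N3-H3 breaks. The methyl carbon C4 is bonded to C2 in the aldehyde and to C5 in the product, while H3 is bonded to N3 in the reactant and to O10 in the product. At the saddle point the reacting atoms form a ring of seven.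

Which part did the forecaster hold to be the costly one? The forecaster judged that the shift of the methyl group would be the expensive part of the step. It reasoned that the cleavage of the carbon-carbon bond should be advanced at the saddle point, so that C2-C4 would be clearly stretched there. The forecaster pictured the proton transfer as the easy part, and it expected N3-H3 to be only moderately stretched.

How did it weigh these against each other? The forecaster reasoned that a high-energy reactant would make the step release much energy, which it thought would pull the forming bonds toward the reactant side. It thought that a little-moved proton and an advanced cleavage would balance to a central transition state. For the barrier the forecaster expected a large value because of the methyl shift, though it expected the reactivity of the divalent carbon to temper it.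

What does the geometry of the saddle point look like? The calculation gives C2-C9 at 2.20 Å and C5-C4 at 2.02 Å and O10-H3 at 1.87 Å and C2-C4 at 2.16 Å and N3-H3 at 1.03 Å at the transition state.

How far has each bond come? A word on the measures: the bond orders are of Wiberg's kind, in the IAO basis and the charges are IAO charges, at B3LYP-D3(BJ)/def2-SVP on the data set's geometries. For the carbon-carbon bond that breaks, the calculation finds that C2-C4 has made 66% of its change in bond order at the transition state. For the two new carbon-carbon bonds, C2-C9 has made 39% of its change in bond order, and C5-C4 has made 39% of its change in bond order. For the bonds to H3, N3-H3 has made 13% of its change in bond order, and O10-H3 has made 11% of its change in bond order. Over all five, the several forming and breaking bonds have made 34% of their change in bond order on average.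

Where does the charge sit? The calculation puts a charge of -0.48 e on C4 and a charge of -0.60 e on O10.

How high is the saddle point? On the convention: unless something else is named, an energy here is an electronic energy at B3LYP-D3/TZVP in the gas phase, and a barrier is counted from the separate reactants, each as the data set optimised it on its own. The energies are the RGD1 data set's own, at B3LYP-D3/TZVP; the set assigned the saddle point to this reaction with a trained classifier and reports no path followed from it at a DFT level; bond orders and charges are ours, at B3LYP-D3(BJ)/def2-SVP on the data set's geometries. The calculation gives a barrier of 51.0 kcal/mol in electronic energy at B3LYP-D3/TZVP in the gas phase (above the separate reactants, each as the data set optimised it on its own). For the two sides it gives a reaction energy of -36.3 kcal/mol in electronic energy at B3LYP-D3/TZVP in the gas phase (between the molecules of the two sides, each as the data set optimised it on its own). The way back has a reverse barrier of 87.3 kcal/mol in electronic energy at B3LYP-D3/TZVP in the gas phase (above the product as the data set optimised it on its own).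

What became of the guesses? On the breaking carbon-carbon bond: the blind forecast of 2.05 Å for C2-C4 at the transition state came out 0.11 Å too short, which counts as a hit. On the bond from nitrogen to hydrogen: the forecast of 1.25 Å for N3-H3 came out 0.22 Å too long. On the place of the saddle point between the two sides: the blind forecast that the transition state would be central does not hold: the transition state is early. On the height: the blind forecast of 48.0 kcal/mol for the barrier in electronic energy at B3LYP-D3/TZVP in the gas phase (above the separate reactants, each as the data set optimised it on its own) came out 3.0 kcal/mol too low.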